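Student: How close can one get to the transition state of this hydrogen shift with nothing but the drawn structures?

Let us start with what the forecaster could see, and what not. It had the two structures, `CC[C:9]1=[CH:7][CH:3]=[CH:5]C[CH2:6]1` and `CC[C:9]1=[CH:6]C[CH2:5][CH:3]=[CH:7]1`, the list of bonds that change, and the level and medium at which an answer was wanted. It had no energy, no length and no bond order from any calculation.

Read the drawing yourself. The six-membered ring carries an ethyl group on C9. H6 stands on the saturated carbon C6, which is joined to C9. In the product the former H6 stands on C5, so H6-C6 breaks and H6-C5 forms. Along the carbon chain C6-C9 rises to a double bond and C9-C7 drops to a single bond. Likewise C7-C3 rises to a double bond and C3-C5 drops to a single bond.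

The forecaster reasoned that the hydrogen would cross from one end of the diene to the other with no intermediate on the way. It thought that the ethyl group would act as a spectator, since it stands on a doubly bonded carbon on both sides. The two isomers should therefore lie close in energy, and the forecaster expected the barrier to be close to that of the ring without the substituent. It expected that barrier to be high, since one strong bond to hydrogen would be partly given up while its replacement would be only partly made. The forecaster argued that a reaction so close to symmetric should put H6 about midway between C6 and C5. Both partial bonds were expected to be clearly stretched, and the breaking one was guessed to be slightly the shorter. The forecaster concluded that the transition state would be central.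

Now the calculation, beginning with geometry. At the start the optimised structure has an H6-C6 distance of 1.11 Å at the reactant end of the path. The saddle point itself has a single imaginary frequency of 1524i cm-1, and there the new contact appears as an H6-C5 distance of 1.51 Å at the transition state. On this length, the forecast of 1.46 Å for H6-C5 is 0.05 Å shorter than the calculated value and counts as a hit. The bond being given up comes out as an H6-C6 distance of 1.52 Å. The forecast of 1.44 Å for H6-C6 is 0.08 Å shorter than the calculated value and counts as a hit.

Next, how high is the climb? A convention comes in here: barriers are counted from the reactant at its lowest located minimum; unless something else is named they are given in electronic energy, in the gas phase, at ωB97M-V/def2-TZVP//B3LYP-D3(BJ)/def2-SVP. The computed result is a 45.3 kcal/mol barrier in electronic energy above the reactant at its lowest located minimum at ωB97M-V/def2-TZVP//B3LYP-D3(BJ)/def2-SVP in the gas phase. Set against that number, the blind forecast of 39.0 kcal/mol for the barrier in electronic energy above the reactant at its lowest located minimum at ωB97M-V/def2-TZVP//B3LYP-D3(BJ)/def2-SVP in the gas phase lies 6.3 kcal/mol under the calculated value.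

What remains is where on the path the saddle point lies. A word on the measure: bond orders are Wiberg bond orders in the IAO basis and charges are IAO charges, at B3LYP-D3(BJ)/def2-SVP. In the computed structure H6-C5 stands at 47% of its change in bond order at the transition state, and H6-C6 stands at 54% of its change in bond order. As to the look of the saddle point, the blind forecast that the transition state would be central holds: this is a central transition state.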